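`COC(=O)C[C:9]#[N+:5][S-:8].CC(C)(C)[C:3]#[CH:7]`

A methylene group that carries the ester group sits on C9 of the nitrile sulfide, with N5 next to C9 and S8 at the end of the chain. The formal positive charge stands on N5, the negative one on S8. On the alkyne, C3 bears a tert-butyl group, and C7 at the other end bears only a hydrogen. The whole step as drawn is `COC(=O)C[C:9]#[N+:5][S-:8].CC(C)(C)[C:3]#[CH:7]>>COC(=O)C[c:9]1[n:5][s:8][cH:7][c:3]1C(C)(C)C`.

As drawn, from left to right, this step is a 1,3-dipolar cycloaddition of a nitrile sulfide to an alkyne.

Which atoms have to meet? On the right, C9 is bonded to C3 and S8 to C7. So C9-C3 forms and S8-C7 forms, and a ring closes through C9, N5, S8, C7 and C3. The ring as drawn has five atoms. The methylene group with its ester stands on C9 and the tert-butyl group on the neighbouring C3, while C7 keeps its hydrogen.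

Where do the structures of this step come from? The saddle point and the minima on both sides were optimised at B3LYP-D3(BJ)/def2-SVP, and every other level named below is a single point on those structures.

How high is the barrier at the level of the optimisation? Energies are given in electronic energy at B3LYP-D3(BJ)/def2-SVP in the gas phase, unless something else is named, and a barrier is counted from the separated molecules. The optimisation leaves the step with a 10.3 kcal/mol barrier in electronic energy above the separated molecules at B3LYP-D3(BJ)/def2-SVP in the gas phase.

What do the other levels give for this saddle point? One single point comes to a 17.0 kcal/mol barrier in electronic energy above the separated molecules at M06-2X/def2-TZVP//B3LYP-D3(BJ)/def2-SVP in the gas phase. A further single point comes to a 16.5 kcal/mol barrier in electronic energy above the separated molecules at ωB97X-D/def2-TZVP//B3LYP-D3(BJ)/def2-SVP in the gas phase.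

What separates the two sides of the step, with the ring formed? The optimised minima give a reaction energy of -80.7 kcal/mol in electronic energy between the separate, relaxed molecules of the two sides at B3LYP-D3(BJ)/def2-SVP in the gas phase. The single point used for the barrier above comes to a reaction energy of -79.5 kcal/mol in electronic energy between the separate, relaxed molecules of the two sides at M06-2X/def2-TZVP//B3LYP-D3(BJ)/def2-SVP in the gas phase. The further single point comes to a reaction energy of -84.4 kcal/mol in electronic energy between the separate, relaxed molecules of the two sides at ωB97X-D/def2-TZVP//B3LYP-D3(BJ)/def2-SVP in the gas phase.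

How far does each barrier stand from the one at the level of the optimisation? Taking the levels in the order used above, in electronic energy in the gas phase, the change from B3LYP-D3(BJ)/def2-SVP to M06-2X/def2-TZVP//B3LYP-D3(BJ)/def2-SVP raises the barrier, counted from the separated molecules, by 6.7 kcal/mol. For the remaining level, in electronic energy in the gas phase, the change from B3LYP-D3(BJ)/def2-SVP to ωB97X-D/def2-TZVP//B3LYP-D3(BJ)/def2-SVP raises the barrier, counted from the separated molecules, by 6.3 kcal/mol.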